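Let us put on the board what the forecaster could see: the reactant `[H]/N=[CH:1]\[CH2:4][N:3]=[C:8]=O`, the product `[H]/N=[CH:1]\[N:3]1[C:8](=O)[CH2:4]1`, the list of bonds that change, and the level and medium. It saw no energy, no distance and no geometry of the saddle point.

We read the drawings ourselves. In the reactant C4 is a methylene carbon bonded to the imine carbon C1 and to the isocyanate nitrogen N3, and N3 is bonded to C8, which bears the oxygen. In the product C1 sits on N3, and N3, C8 and C4 make a ring of three atoms with the carbonyl group on C8. So C4-C8 forms, C1-N3 forms, and C4-C1 breaks. The four reacting atoms form a ring of four atoms at the transition state.

Now the forecaster's reasoning. The forecaster pictured C1 bridging between C4 and N3 while C4 would close onto C8. It reasoned that the imine nitrogen on C1 could support positive character on the bridging carbon, and it thought N3 a reasonable place for C1 to land. The forecaster judged that the methylene carbon would be poorly supported as its bond to C1 weakens. It reasoned that bending the isocyanate out of line should cost energy. The forecaster held that a shift coupled to closure of a small ring should be demanding, and it expected neither group to help enough. It thought the product would lie above the reactant, so the transition state should look like the product. On the geometry it expected the new bond from C1 to N3 to be already fairly short and the old one to C4 clearly stretched.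

Next, what the calculation gives at the saddle point. For the three bonds we find 1.53 Å for C4-C8 and 1.73 Å for C1-N3 and 1.74 Å for C4-C1 at the transition state. To ask how far each bond has come we need a convention: bond orders are Wiberg bond orders in the IAO basis and charges are IAO charges, at B3LYP-D3(BJ)/def2-SVP on the data set's geometries. On the ring-closing bond, C4-C8 has made 87% of its change in bond order at the transition state. On the two bonds to the shifting carbon, C1-N3 has made 48% of its change in bond order, and C4-C1 has made 43% of its change in bond order. Over the set, on average the three forming and breaking bonds stand at 59% of their change in bond order.

Now we need energies, and the convention is this: unless something else is named, an energy here is an electronic energy at B3LYP-D3/TZVP in the gas phase, and a barrier is counted from the reactant as the data set optimised it on its own. The energies are the RGD1 data set's own, at B3LYP-D3/TZVP; the set assigned the saddle point to this reaction with a trained classifier and reports no path followed from it at a DFT level; bond orders and charges are ours, at B3LYP-D3(BJ)/def2-SVP on the data set's geometries. The calculation gives a barrier of 94.0 kcal/mol in electronic energy at B3LYP-D3/TZVP in the gas phase (above the reactant as the data set optimised it on its own). Between the two sides it gives a reaction energy of 34.7 kcal/mol in electronic energy at B3LYP-D3/TZVP in the gas phase (between the molecules of the two sides, each as the data set optimised it on its own). For the way back it gives a reverse barrier of 59.2 kcal/mol in electronic energy at B3LYP-D3/TZVP in the gas phase (above the product as the data set optimised it on its own).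

We go through the guesses one at a time. On the height: the blind forecast of 57.0 kcal/mol for the barrier in electronic energy at B3LYP-D3/TZVP in the gas phase (above the reactant as the data set optimised it on its own) came out 37.0 kcal/mol too low. On the look of the saddle point: the blind forecast that the transition state would be late does not hold: the transition state is central. On the forming bond to nitrogen: the blind forecast of 1.92 Å for C1-N3 at the transition state came out 0.19 Å too long. On the breaking bond: the forecast of 2.00 Å for C4-C1 came out 0.26 Å too long.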